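The question: how high is the barrier of the step `CC[C:1]#[CH:4].C[BH:2]C>>CC/[CH:1]=[CH:4]/[B:2](C)C`, and what does its transition state look like?

The forecaster could see the structures, the bonds that change, the level, the medium and what was asked, and it could see no number of the calculation. As drawn, from left to right, this step is a hydroboration of an alkyne by a free monomeric borane, boron and hydrogen adding to one side over four centres. Partner A is `[CH:4]#[C:1]CC`, which bears C1 and C4, and partner B is `C[BH:2]C`, which bears B2 and H2. Read from the drawing, partner A has a triple bond between C4 and C1, with one hydrogen on C4 and an ethyl group on C1. Partner B has two methyl groups on B2, and H2 is bonded to B2 as well. In the drawn product C4 carries boron with its two methyl groups, C1 carries the former H2, and C4-C1 is a double bond. So C4-B2 forms, C1-H2 forms and B2-H2 breaks.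

The forecaster assumed that the complex of the two partners would already be stabilising, and it mistakenly judged that this would keep the barrier down, though stabilising the complex in itself raises a barrier counted from that complex. The forecaster reasoned that the two methyl groups would leave boron less electron-poor than in a bare borane. That should lift the barrier above that of a borane without them. The forecaster concluded with one figure for the barrier above the complex. For the transition state, the forecaster reasoned that the empty orbital on boron would engage the triple bond at the outset. It expected B2-H2 to be only moderately stretched and C1-H2 to be still long. The forecaster concluded that both features would mark an early transition state, one closer to the complex than to the product.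

Now to the calculation: what follows is electronic energy at ωB97M-V/def2-TZVP on geometries from B3LYP-D3(BJ)/def2-SVP in the gas phase wherever nothing else is named, with each barrier counted from the complex of the two partners. For the step as a whole, the calculation has a -45.5 kcal/mol reaction energy in electronic energy between the minima at the two ends of the path at ωB97M-V/def2-TZVP//B3LYP-D3(BJ)/def2-SVP in the gas phase. The climb from the complex to the saddle point is the next matter. With the saddle point and the minima on both sides kept as optimised at B3LYP-D3(BJ)/def2-SVP, the barrier in electronic energy above the complex of the two partners in the gas phase comes to 4.7 kcal/mol at B3LYP-D3(BJ)/def2-SVP, 5.6 kcal/mol at B3LYP-D3(BJ)/6-31G(d), 6.5 kcal/mol at M06-2X/def2-TZVP, 0.8 kcal/mol at PBE0-D3(BJ)/def2-TZVP and 5.5 kcal/mol at ωB97M-V/def2-TZVP. The blind forecast of 9.0 kcal/mol for the barrier in electronic energy above the complex of the two partners at ωB97M-V/def2-TZVP//B3LYP-D3(BJ)/def2-SVP in the gas phase was 3.5 kcal/mol too high.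

The saddle point itself comes next. The optimised structure has a single imaginary frequency of 332i cm-1, and the path runs in one stage. Start with the bond that has to break. In the calculation, partner B begins with B2-H2 at 1.22 Å at the reactant end of the path, and the saddle point has B2-H2 at 1.25 Å at the transition state. The forecast of 1.32 Å for B2-H2 was 0.07 Å too long, which counts as a hit. On the product side the new bond to hydrogen appears as C1-H2 at 1.10 Å at the product end of the path, while the saddle point shows C1-H2 at 1.85 Å at the transition state. The forecast of 1.55 Å for C1-H2 was 0.30 Å too short. For the remaining new bond, the geometry gives C4-B2 at 1.75 Å and C4-B2 at 1.56 Å at the product end of the path. In the motion over the saddle point, C1-H2 makes up 87% of the stretching of the three forming and breaking bonds in the imaginary mode, and C4-B2 makes up 12% of the stretching of the three forming and breaking bonds in the imaginary mode.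

Next comes the cost of reaching this shape. The electronic distortion energy of partner B at B3LYP-D3(BJ)/def2-SVP in the gas phase, 20.6 kcal/mol, is larger than that of partner A, 7.6 kcal/mol. Set against that cost stands an electronic interaction energy of -28.5 kcal/mol between the two distorted partners at the transition state at B3LYP-D3(BJ)/def2-SVP in the gas phase.

Charge and bond order come next, and the charges are IAO charges and the bond orders are of Wiberg's kind, in the IAO basis, at B3LYP-D3(BJ)/def2-SVP. Partner A has given up 0.25 e of charge at the transition state, and partner B has taken up 0.25 e of charge at the transition state. Along the path the calculation has a charge of 0.20 e on B2 at the reactant end of the path, then a charge of 0.03 e on B2 at the transition state. The optimised structure shows C4-B2 with a bond order of 0.57, C1-H2 with a bond order of 0.12 and B2-H2 with a bond order of 0.76. Beside them stands C4-C1 with a bond order of 2.28. Along the path C4-B2 changes before C1-H2. Counted over the whole path, C4-B2 stands at 51% of its change in bond order at the transition state, C1-H2 stands at 13% of its change in bond order and B2-H2 stands at 21% of its change in bond order. On average the three forming and breaking bonds stand at 28% of their change in bond order. The blind forecast that the transition state would be early holds: this is an early transition state.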